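`CC(C)(C)[N:9]([CH:5]=[O:6])[Si:1](C)(C)C`

Si1-O6 has to be made and Si1-N9 has to be broken to get from left to right in `CC(C)(C)[N:9]([CH:5]=[O:6])[Si:1](C)(C)C>>CC(C)(C)/[N:9]=[CH:5]/[O:6][Si:1](C)(C)C`. The step drawn here, read from left to right, is a 1,3-shift of a silyl group from nitrogen to oxygen.

Start with the left side, `CC(C)(C)[N:9]([CH:5]=[O:6])[Si:1](C)(C)C`. It's a formamide with no hydrogen left on nitrogen: N9 has three neighbours, namely the formyl carbon C5, the silicon Si1 and the quaternary carbon of a tert-butyl group. C5 bears one hydrogen and is double-bonded to O6. O6 has no other neighbour, and that's the atom the silicon has to reach. Si1 bears three methyl groups, and its fourth bond is the one to N9. Note for later: the reacting atoms form an open chain of four, Si1, N9, C5, O6, with silicon at one end and oxygen at the other. The molecule has no ring and no formal charge on any atom.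

The groups around the chain stay as drawn. The tert-butyl group remains on N9, the hydrogen remains on C5, and the three methyl groups remain on Si1. None of the bonds inside those groups is on the list of changes.

The right side is `CC(C)(C)/[N:9]=[CH:5]/[O:6][Si:1](C)(C)C`, again neutral and open-chain. There the new Si1-O6 bond puts the trimethylsilyl group on oxygen, N9-C5 rises to a double bond, and C5-O6 drops to a single bond. N9 now bears only the tert-butyl group and C5.

Gas phase, electronic energies, barriers from the reactant at its lowest located minimum; the geometries come from B3LYP-D3(BJ)/def2-SVP. This step's barrier is 13.6 kcal/mol at M06-2X/def2-TZVP and 12.4 kcal/mol at ωB97M-V/def2-TZVP: it moves by -1.2 kcal/mol. Among the 137 steps of its class computed alike the median move is -1.3 kcal/mol; between -1.7 kcal/mol and -0.6 kcal/mol lie eight of ten: this step lies inside that span. What to allow for on a next step of this class computed alike: 0.7 kcal/mol around the barrier at M06-2X/def2-TZVP with the class's median added, as in eight of ten or more of these steps. This step's own sum, 12.3 kcal/mol, misses its barrier at ωB97M-V/def2-TZVP by 0.1 kcal/mol: within the allowance; without the median added the miss is 1.2 kcal/mol; this step is itself among the 137 steps counted.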